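The bonds to make and break, by atom label, come straight off the drawing: `CN1[CH2:9][CH:6]=[C:8](c2cccc(C(F)(F)F)c2)[CH2:7]1>>Cn1[cH:9][cH:6][c:8](-c2cccc(C(F)(F)F)c2)[cH:7]1.[H][H]`. The step drawn here, read from left to right, is a loss of dihydrogen from a five-membered ring (a 1,4-elimination across the ring).

H9-H7 is the one bond that forms; H9-C9 and C7-H7 are the two that break. C9-C6 rises to a double bond, C8-C7 rises to a double bond, and C6-C8 drops to a single bond.

Now the reactant, for my own reference. It is a five-membered ring of one nitrogen and four carbons, and the walk around it goes nitrogen, C9, C6, C8, C7, and back to the nitrogen. The nitrogen carries a methyl group and has no hydrogen on it. C9 and C7 are the two ring carbons bonded to the nitrogen, and both are methylene carbons: C9 holds H9 and one unnamed hydrogen, C7 holds H7 and one unnamed hydrogen. C6 and C8 are the two carbons of the ring's double bond. C6 bears one hydrogen and is bonded to C9. C8 bears no hydrogen; it is bonded to C7 and carries the aryl substituent, a phenyl ring with a trifluoromethyl group meta to the bond to C8. Neither that phenyl ring nor its trifluoromethyl group has a bond on the list of changes. So the two named hydrogens stand on the two carbons flanking the nitrogen, C9 attached to the hydrogen-bearing end of the double bond and C7 to the aryl-bearing end.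

The product is a pyrrole, with C9-C6 and C8-C7 as its new double bonds and one hydrogen each on C9 and C7. H9 and H7 make up the dihydrogen.

In this class one molecule passes through the saddle point; level, geometries and harmonic frequencies: B3LYP-D3(BJ)/def2-SVP; an ideal gas, 298.15 K, 1 atm; barriers count from the reactant at its lowest located minimum. Added here are the changes in zero-point energy and thermal enthalpy and the entropy term, which is minus the temperature times the change in entropy. The barrier goes from 45.7 kcal/mol in electronic energy to 41.2 kcal/mol in free energy: by -4.5 kcal/mol. Over 159 counted reactions of the class: a median of -4.1 kcal/mol, -4.8 kcal/mol to -3.7 kcal/mol for four in five; here it lies inside that range. A margin of 0.7 kcal/mol around the electronic barrier less 4.1 kcal/mol took in at least four in five of these reactions: keep it for a further reaction. Here: 45.7 kcal/mol less 4.1 kcal/mol leaves 41.6 kcal/mol, against 41.2 kcal/mol computed: 0.4 kcal/mol apart, inside the margin.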